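The exam question asks how the reaction drawn here runs along its computed path and where its transition state lies. In `[BH3-:5][NH3+:1]`, N1 carries three hydrogens and a positive formal charge, B5 carries three hydrogens and a negative formal charge, and N1 and B5 are bonded to each other. In `Cc1cccc([C:2](C)=[O:6])c1`, C2 bears a methyl group and a benzene ring, the ring carries a second methyl group in the meta position, and O6 is joined to C2 by a double bond. The named hydrogens are H1 on N1 and H5 on B5. The whole step as drawn is `[BH3-:5][NH3+:1].Cc1cccc([C:2](C)=[O:6])c1>>[BH2:5][NH2:1].Cc1cccc([C@@H:2](C)[OH:6])c1`. As drawn, from left to right, this step is a transfer of two hydrogens from an amine borane to a carbonyl group.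

Two bonds form, H1-O6 and H5-C2, and two break, H1-N1 and B5-H5. C2-O6 drops to a single bond. On the right-hand side, C2 carries the former H5 and O6 carries the former H1 in `Cc1cccc([C@@H:2](C)[OH:6])c1`, while B5 and N1 stand without formal charges in `[BH2:5][NH2:1]`. The hydrogen from N1 goes to O6 and the hydrogen from B5 goes to C2, the two ends of one bond. What stays open is how these four bonds behave along the path, and how high the path goes.

For the energies, unless something else is named, an energy here is an electronic energy at B3LYP-D3(BJ)/def2-SVP in the gas phase, and a barrier is counted from the complex of the two partners. For the bonds, the bond orders are of Wiberg's kind, in the IAO basis and the charges are IAO charges. The atoms to watch on the path are H1, which passes from N1 to O6, and H5, which passes from B5 to C2. In the calculation, 25% into the stretch of the path in which the bonds change, the electronic energy at B3LYP-D3(BJ)/def2-SVP in the gas phase stands at 14.3 kcal/mol above the complex of the two partners; H1-O6 is 1.48 Å long (bond order 0.19), H5-C2 is 1.64 Å long (0.20), H1-N1 is 1.07 Å long (0.71), B5-H5 is 1.26 Å long (0.74).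

Where does the transition state lie? The transition state comes at 36% of the stretch of the path in which the bonds change. The computed height of that point is a barrier of 16.7 kcal/mol in electronic energy above the complex of the two partners at B3LYP-D3(BJ)/def2-SVP in the gas phase. Beside it stands a barrier of 19.0 kcal/mol in electronic energy above the complex of the two partners at ωB97M-V/def2-TZVP//B3LYP-D3(BJ)/def2-SVP in the gas phase. How far have the four forming and breaking bonds come in bond order at that point? The four forming and breaking bonds have made 39% of their change in bond order at the transition state, on average: by that measure (under 40% early, over 60% late) it is early; where it lies on the way, in per cent of the stretch, is another measure. Do H1-O6 and H1-N1 change together or one after the other? Along the path H1-O6 and H1-N1 change together. And how do B5-H5 and H5-C2 compare at the transition state? B5-H5 and H5-C2 are about equally far along at the transition state. Along the path the bonds change in one stage.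

Then the same four labels, H1-O6, H5-C2, H1-N1 and B5-H5, come up again beyond the transition state. There, 74% into the stretch of the path in which the bonds change, the electronic energy at B3LYP-D3(BJ)/def2-SVP in the gas phase stands at 0.1 kcal/mol above the complex of the two partners; H1-O6 is 0.98 Å long (bond order 0.78), H5-C2 is 1.12 Å long (0.81), H1-N1 is 1.81 Å long (0.10), B5-H5 is 1.72 Å long (0.12). At 74% of that stretch the path is not yet at its end: the energy there lies 10.5 kcal/mol above the minimum at the product end of the path. The calculation gives a reaction energy of -10.4 kcal/mol in electronic energy between the minima at the two ends of the path at B3LYP-D3(BJ)/def2-SVP in the gas phase.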